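Let us put the step on the board and simply read it: `[CH2:7]=[N+:4]=[N-:2].CSC1=CC(=O)[CH:8]=[CH:3]C1=O>>CSC1=CC(=O)[C@H:8]2[CH2:7][N:4]=[N:2][C@H:3]2C1=O`. On the left, C7 is a methylene carbon bonded to N4, and N4 is bonded to the terminal N2. In the ring partner, C8 and C3 are the two hydrogen-bearing carbons of a ring double bond, and each has a carbonyl carbon as its neighbour. The carbonyl group next to C3 is bonded to the ring carbon that carries the methylthio group. The carbonyl group next to C8 is bonded to the remaining ring alkene carbon, which carries a hydrogen.

On the right, C7 is bonded to C8 and N2 is bonded to C3, and a five-membered ring made of C8, C7, N4, N2 and C3 now shares an edge with the six-membered ring. Two bonds form, C7-C8 and N2-C3. C7-N4 drops to a single bond, and C8-C3 drops to a single bond. As drawn, from left to right, this step is a 1,3-dipolar cycloaddition of a diazo compound to an alkene.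

We have the saddle point and the minima on both sides optimised at B3LYP-D3(BJ)/def2-SVP, in gas phase, and every other level here is a single point on those geometries. At the saddle point the reacting atoms form a ring of five atoms. So we have two questions for the board. How high is the barrier at the geometry's own level? And what does each of the other levels give for this one saddle point?

Unless something else is named, an energy here is an electronic energy at B3LYP-D3(BJ)/def2-SVP in the gas phase and a barrier is counted from the separated molecules. For the geometry's own level, the calculation has a 5.0 kcal/mol barrier at B3LYP-D3(BJ)/def2-SVP in the gas phase, in electronic energy, above the separated molecules. We begin the single points on the same basis set, with a 12.2 kcal/mol barrier at B3LYP/def2-SVP//B3LYP-D3(BJ)/def2-SVP in the gas phase, in electronic energy, above the separated molecules. Changing the basis set brings us to a 10.6 kcal/mol barrier at B3LYP/6-31G(d)//B3LYP-D3(BJ)/def2-SVP in the gas phase, in electronic energy, above the separated molecules. Keeping that basis set, we now write down a 6.1 kcal/mol barrier at M06-2X/6-31G(d)//B3LYP-D3(BJ)/def2-SVP in the gas phase, in electronic energy, above the separated molecules. The last single point gives a 10.1 kcal/mol barrier at ωB97X-D/def2-TZVP//B3LYP-D3(BJ)/def2-SVP in the gas phase, in electronic energy, above the separated molecules.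

Now the whole step, from one side of the arrow to the other. We start again from the geometry's own level, with a -27.1 kcal/mol reaction energy at B3LYP-D3(BJ)/def2-SVP in the gas phase, in electronic energy, between the separate, relaxed molecules of the two sides. The single points, in the same order, open with a -21.0 kcal/mol reaction energy at B3LYP/def2-SVP//B3LYP-D3(BJ)/def2-SVP in the gas phase, in electronic energy, between the separate, relaxed molecules of the two sides. Next comes a -24.6 kcal/mol reaction energy at B3LYP/6-31G(d)//B3LYP-D3(BJ)/def2-SVP in the gas phase, in electronic energy, between the separate, relaxed molecules of the two sides. Then we have a -36.1 kcal/mol reaction energy at M06-2X/6-31G(d)//B3LYP-D3(BJ)/def2-SVP in the gas phase, in electronic energy, between the separate, relaxed molecules of the two sides. The last single point gives a -30.4 kcal/mol reaction energy at ωB97X-D/def2-TZVP//B3LYP-D3(BJ)/def2-SVP in the gas phase, in electronic energy, between the separate, relaxed molecules of the two sides.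

How far does each barrier stand from the one at the geometry's own level? We take the levels once more in the same order. From B3LYP-D3(BJ)/def2-SVP to B3LYP/def2-SVP//B3LYP-D3(BJ)/def2-SVP the barrier, counted from the separated molecules, rises by 7.2 kcal/mol; both barriers are in electronic energy in the gas phase. Then, from B3LYP-D3(BJ)/def2-SVP to B3LYP/6-31G(d)//B3LYP-D3(BJ)/def2-SVP the barrier, counted from the separated molecules, rises by 5.6 kcal/mol; both barriers are in electronic energy in the gas phase. For the third single point, from B3LYP-D3(BJ)/def2-SVP to M06-2X/6-31G(d)//B3LYP-D3(BJ)/def2-SVP the barrier, counted from the separated molecules, rises by 1.1 kcal/mol; both barriers are in electronic energy in the gas phase. And for the closing one, from B3LYP-D3(BJ)/def2-SVP to ωB97X-D/def2-TZVP//B3LYP-D3(BJ)/def2-SVP the barrier, counted from the separated molecules, rises by 5.1 kcal/mol; both barriers are in electronic energy in the gas phase.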